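In `O[C@H]1C[C@H:4]1[C:7]#[N:3]>>O[C@H]1C[C@H:4]1[N+:3]#[C-:7]`, C4-N3 forms. In the same step, C4-C7 breaks. A carbon-nitrogen bond forms and a carbon-carbon bond breaks: this pattern the step shares with the other members of its class, steps that start from one molecule, all from two public data sets, all recomputed at one level. For the class it counts which bonds change and which of them share an atom, nothing else in the molecule; no member has more than 10 non-hydrogen atoms. The reactant is a cyclopropane, whose three ring carbons are one bearing a hydroxyl group and a hydrogen, a methylene carbon, and C4. Both substituted ring carbons are stereocentres as drawn. C4 carries one hydrogen and, outside the ring, the cyano group, attached through its carbon atom C7. C7 has C4 and N3 as its two neighbours and is joined to N3 by a triple bond. N3 is the terminal atom of that group, and the molecule as drawn carries no formal charge. The two bonds that change meet at C4, a ring atom, and N3, the atom that C4 has to acquire, stands two bonds away from it along the chain through C7. In the product, C4 bears an isocyano group, attached through nitrogen. N3 now has C4 and C7 as neighbours and carries a formal positive charge, while C7 is the terminal atom and carries a formal negative charge. B3LYP-D3(BJ)/def2-SVP, gas phase, for energies, geometries and harmonic frequencies alike; in this class one molecule passes through the saddle point, and both barriers count from the minimum at the reactant end of the path. To the electronic barrier is added the change in zero-point energy, the energy that a molecule's vibrations keep even at absolute zero. -2.1 kcal/mol: that is the correction of this step, whose barrier is 64.4 kcal/mol in electronic energy and 62.3 kcal/mol with zero-point energy. 250 of this class's steps give a median correction of -2.1 kcal/mol; their middle four fifths span -3.1 kcal/mol to -1.7 kcal/mol; the step told here lies inside that range. The rule to carry over: electronic barrier less 2.1 kcal/mol gives the barrier with zero-point energy, within 1.0 kcal/mol for at least four in five counted steps. On this step the rule predicts 62.3 kcal/mol, the calculation finds 62.3 kcal/mol, 0.0 kcal/mol away, inside the margin.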